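You asked: how high is the barrier in this step, and what does its transition state look like?

Let us begin with what a forecaster can see and what stays hidden. It has the structures and the list of bonds that change, and it has no energy, no distance and no bond order from the calculation. The step as drawn is `C/[N:4]=[C:3](\c1ccc(-c2ccco2)cc1)[N:7]=[N+:2]=[N-:8]>>C[n:4]1[c:3](-c2ccc(-c3ccco3)cc2)[n:7][n:2][n:8]1`. The step drawn here, read from left to right, is an azide-tetrazole ring closure.

Read the left side slowly. N4 carries the methyl group and is double-bonded to C3. C3 also bears a benzene ring, and that ring has a furan ring at its para position. The azide chain runs from C3 through N7 and N2 to N8, with a positive formal charge on N2 and a negative one on N8. The one bond marked to form is N4-N8, and it closes the ring. The product `Cn1nnnc1-c1ccc(-c2ccco2)cc1` holds a five-membered ring of one carbon and four nitrogens.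

Now follow the forecaster. The forecaster reasoned that the lone pair on N4 would attack N8. It expected no costly rotation or inversion about the imine ahead of the closure. The forecaster argued that the methyl group should add nucleophilicity to N4. It also reasoned that the aryl group and its furanyl substituent should lower the barrier by stabilizing partial positive character around C3 and N4. For the forming bond, the forecaster reasoned that N4-N8 should lie between a nonbonded separation and the final ring bond, closer to the ring bond. It thought that the azide would need considerable bending early and that the stabilization of the new ring would arrive late. The forecaster concluded that the transition state would be central.

Now we can open the calculation. The path has a single stage, and its saddle point has a single imaginary frequency of 283i cm-1.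

Next comes the height of the climb. Barriers are counted from the reactant at its lowest located minimum; unless something else is named they are given in electronic energy, in the gas phase, at ωB97M-V/def2-TZVP//B3LYP-D3(BJ)/def2-SVP. The calculation gives a barrier of 13.8 kcal/mol in electronic energy above the reactant at its lowest located minimum at ωB97M-V/def2-TZVP//B3LYP-D3(BJ)/def2-SVP in the gas phase. The blind forecast of 19.0 kcal/mol for the barrier in electronic energy above the reactant at its lowest located minimum at ωB97M-V/def2-TZVP//B3LYP-D3(BJ)/def2-SVP in the gas phase was 5.2 kcal/mol too high. Comparing the two sides, it arrives at a reaction energy of -23.5 kcal/mol in electronic energy between the separate, relaxed molecules of the two sides at ωB97M-V/def2-TZVP//B3LYP-D3(BJ)/def2-SVP in the gas phase.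

Let us look at the geometry of the closure. The optimised saddle point has an N4-N8 distance of 2.20 Å at the transition state. The forecast of 2.05 Å for N4-N8 was 0.15 Å too short, which counts as a hit. The path ends with an N4-N8 distance of 1.35 Å at the product end of the path.

For the electrons we need two more measures, and charges are IAO charges and bond orders are Wiberg bond orders in the IAO basis, at B3LYP-D3(BJ)/def2-SVP. One pair of charges runs -0.32 e on N4 at the reactant end of the path to -0.25 e on N4 at the transition state. The second pair runs -0.13 e on N8 at the reactant end of the path to -0.08 e on N8 at the transition state.

Then take the bonds of the azide chain and the imine. The saddle point has a C3-N7 bond order of 1.08, an N4-C3 bond order of 1.73 and an N2-N8 bond order of 2.20. The new ring bond has an N4-N8 bond order of 0.31. N4-N8 has made 23% of its change in bond order. The blind forecast that the transition state would be central does not hold: this is an early transition state.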